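In `O=C1CC[N+:7](=[CH2:6])[N-:1]1.Clc1ccccc1C[C:8]#[CH:3]>>O=C1CC[N:7]2[CH2:6][CH:3]=[C:8](Cc3ccccc3Cl)[N:1]12`, the bonds to be made are C6-C3 and N1-C8, and no bond is drawn as broken. C6-N7 drops to a single bond. C3-C8 is drawn triple in the alkyne and double in the product.

Start with `[CH2:6]=[N+:7]1CCC(=O)[N-:1]1`. It holds a five-membered ring with a carbonyl group and two methylene groups, and its two ring nitrogens carry opposite formal charges. Here N1 has the negative charge and is bonded to the carbonyl carbon. N7 has the positive charge and holds C6, an outer methylene end, by a double bond. Then comes `[CH:3]#[C:8]Cc1ccccc1Cl`. C3 is the alkyne carbon that carries hydrogen, and C8 is the alkyne carbon that carries a methylene group leading to a benzene ring with a chlorine atom beside that link. The product `O=C1CC[N:7]2[CH2:6][CH:3]=[C:8](Cc3ccccc3Cl)[N:1]12` has two five-membered rings that share a nitrogen-nitrogen bond. The new ring runs through N1, N7, C6, C3 and C8.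

As drawn, from left to right, this step is a 1,3-dipolar cycloaddition of an azomethine imine to an alkyne.

Three things stay open: the height of the barrier, the place of the transition state, and the order in which the two new bonds change. For the path, energies are given in electronic energy at B3LYP-D3(BJ)/def2-SVP in the gas phase and a barrier is counted from the complex of the two partners, unless something else is named. For the bonds, by bond order is meant the Wiberg bond order in the IAO basis, by charge the IAO charge.

For the pairs C6 with C3 and N1 with C8, at 25% of the stretch of the path in which the bonds change, the electronic energy at B3LYP-D3(BJ)/def2-SVP in the gas phase is 11.1 kcal/mol above the complex of the two partners, with C6-C3 at 2.24 Å (bond order 0.26), N1-C8 at 2.49 Å (0.14).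

Where does the transition state lie? The transition state comes at 31% of the stretch of the path in which the bonds change. How high is that saddle point? The calculation gives a barrier of 11.6 kcal/mol at B3LYP-D3(BJ)/def2-SVP in the gas phase, in electronic energy, above the complex of the two partners. Beside it stands a barrier of 15.4 kcal/mol at ωB97M-V/def2-TZVP//B3LYP-D3(BJ)/def2-SVP in the gas phase, in electronic energy, above the complex of the two partners.

How far have the two forming bonds come at the transition state? Early or late is judged here by the bond orders: on average the two forming bonds have come 27% of their way at the transition state (early under 40%, late over 60%), which makes it early; the place on the way, in per cent of the stretch, is a second measure. Which of the two new bonds has come further there? At the transition state, C6-C3 is further along than N1-C8.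

Do C6-C3 and N1-C8 change together or one after the other? Along the path N1-C8 lags behind C6-C3. In numbers, C6-C3 has made half of its change by 40% of the stretch of the path in which the bonds change, while N1-C8 has made half of its change by 64% of that stretch. The path runs in one stage.

Now look again at C6-C3 and N1-C8: at 73% of the stretch of the path in which the bonds change, the electronic energy at B3LYP-D3(BJ)/def2-SVP in the gas phase is 15.4 kcal/mol below the complex of the two partners, with C6-C3 at 1.57 Å (bond order 0.94), N1-C8 at 1.95 Å (0.65).

From the point at 73% of that stretch the energy has 38.9 kcal/mol yet to fall to the minimum at the product end of the path. The step comes to a -54.3 kcal/mol reaction energy at B3LYP-D3(BJ)/def2-SVP in the gas phase, in electronic energy, between the minima at the two ends of the path.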